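Two bonds have to change in `COC(=O)O[C:3](=[CH2:8])[CH2:7][N:5]=[N+:1]=[N-:2]>>COC(=O)O[C:3]([CH2:8][N:2]=[N+:1]=[N-:5])=[CH2:7]`: N2-C8 forms and N5-C7 breaks. Look at what that asks of the atoms. In the reactant, C7 carries the azide chain through N5, the chain runs on through N1 to its terminal atom N2, and C3 bears the methyl carbonate group and the double bond to the methylene carbon C8. On the product side N2 sits on C8, C3-C8 drops to a single bond, and C7-C3 gains double-bond character.

The step drawn here, read from left to right, is a [3,3]-sigmatropic shift of an allylic azide (Winstein rearrangement). The molecules on the two sides of this step are the same, though atoms have changed places: the step is degenerate.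

How high is the saddle point between these two ends? And when somebody quotes you "the barrier", which number do they mean? Let us fix a convention, then go through the candidates one at a time. From here on, unless the sentence names something else, read every energy as electronic energy at ωB97M-V/def2-TZVP on geometries from B3LYP-D3(BJ)/def2-SVP in the gas phase and every barrier as measured from the reactant at its lowest located minimum.

Start with the bare electronic energy, where the calculation finds a 29.1 kcal/mol barrier above the reactant at its lowest located minimum, in electronic energy at ωB97M-V/def2-TZVP//B3LYP-D3(BJ)/def2-SVP in the gas phase. With zero-point energy counted, you get a 27.7 kcal/mol barrier above the reactant at its lowest located minimum, in electronic energy with zero-point energy at ωB97M-V/def2-TZVP//B3LYP-D3(BJ)/def2-SVP in the gas phase. Go on to enthalpy and you meet a 27.4 kcal/mol barrier above the reactant at its lowest located minimum, in enthalpy at ωB97M-V/def2-TZVP//B3LYP-D3(BJ)/def2-SVP in the gas phase. One step on, free energy gives a 28.1 kcal/mol barrier above the reactant at its lowest located minimum, in free energy (harmonic, 1 atm) at ωB97M-V/def2-TZVP//B3LYP-D3(BJ)/def2-SVP in the gas phase.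

What about the soft vibrations? The treatment of low modes after Grimme gives each vibration an entropy between that of a harmonic oscillator and that of a free rotor, the softer the vibration the closer to the rotor, while zero-point energy and enthalpy stay harmonic. With that treatment in place, you get a 28.0 kcal/mol barrier above the reactant at its lowest located minimum, in free energy (low modes after Grimme, 1 atm) at ωB97M-V/def2-TZVP//B3LYP-D3(BJ)/def2-SVP in the gas phase.

And the standard state? With harmonic vibrations, the other choice gives a 28.1 kcal/mol barrier above the reactant at its lowest located minimum, in free energy (harmonic, 1 M) at ωB97M-V/def2-TZVP//B3LYP-D3(BJ)/def2-SVP in the gas phase. With the Grimme treatment, the same choice gives a 28.0 kcal/mol barrier above the reactant at its lowest located minimum, in free energy (low modes after Grimme, 1 M) at ωB97M-V/def2-TZVP//B3LYP-D3(BJ)/def2-SVP in the gas phase.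

Now keep the structures and change the method, going back to electronic energy. On the geometries optimised at B3LYP-D3(BJ)/def2-SVP, the saddle point's and those of the minima on both sides, the barrier in electronic energy above the reactant at its lowest located minimum in the gas phase comes to 28.0 kcal/mol at B3LYP-D3(BJ)/def2-SVP, 25.0 kcal/mol at B3LYP-D3(BJ)/def2-TZVP, 30.3 kcal/mol at PBE0-D3(BJ)/def2-SVP, 30.5 kcal/mol at ωB97X-D/def2-TZVP and 29.1 kcal/mol at ωB97M-V/def2-TZVP. What does each level do, compared with the one that produced the geometries? For the first comparison, set against B3LYP-D3(BJ)/def2-SVP, B3LYP-D3(BJ)/def2-TZVP//B3LYP-D3(BJ)/def2-SVP lowers the barrier, counted from the reactant at its lowest located minimum, by 3.0 kcal/mol; both barriers are in electronic energy in the gas phase. In a second comparison, set against B3LYP-D3(BJ)/def2-SVP, PBE0-D3(BJ)/def2-SVP//B3LYP-D3(BJ)/def2-SVP raises the barrier, counted from the reactant at its lowest located minimum, by 2.3 kcal/mol; both barriers are in electronic energy in the gas phase. And in a third, set against B3LYP-D3(BJ)/def2-SVP, ωB97X-D/def2-TZVP//B3LYP-D3(BJ)/def2-SVP raises the barrier, counted from the reactant at its lowest located minimum, by 2.5 kcal/mol; both barriers are in electronic energy in the gas phase.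

Last comes the medium. Two solvents, each in two continuum models, make four cases, so take them one solvent at a time. For the first solvent, the barrier, counted from the reactant at its lowest located minimum, falls by 2.1 kcal/mol on the way from the gas phase into a conductor-like polarizable continuum model of acetonitrile, at B3LYP-D3(BJ)/def2-SVP, in electronic energy. With its other model, the barrier, counted from the reactant at its lowest located minimum, falls by 1.9 kcal/mol on the way from the gas phase into the SMD (solvation model based on density) continuum model of acetonitrile, at B3LYP-D3(BJ)/def2-SVP, in electronic energy. For the second solvent, the barrier, counted from the reactant at its lowest located minimum, falls by 1.1 kcal/mol on the way from the gas phase into a conductor-like polarizable continuum model of toluene, at B3LYP-D3(BJ)/def2-SVP, in electronic energy. With its other model, the barrier, counted from the reactant at its lowest located minimum, moves by 0.7 kcal/mol on the way from the gas phase into the SMD (solvation model based on density) continuum model of toluene, at B3LYP-D3(BJ)/def2-SVP, in electronic energy: the two values count as about the same.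

Where does the step lead? The step comes out with a reaction energy that comes to -0.9 kcal/mol between the minima at the two ends of the path, in electronic energy at B3LYP-D3(BJ)/def2-SVP in the gas phase. It also comes out with a reaction energy that comes to -1.1 kcal/mol between the minima at the two ends of the path, in electronic energy at ωB97M-V/def2-TZVP//B3LYP-D3(BJ)/def2-SVP in the gas phase.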